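`C[N+:5](C)([C@@H:9](C1OCCO1)[CH:6]=[CH2:3])[O-:2]`

The bonds to be made and broken, C3-O2 and C9-N5 in that order, can be read from `C[N+:5](C)([C@@H:9](C1OCCO1)[CH:6]=[CH2:3])[O-:2]>>C[N:5](C)[O:2][CH2:3]/[CH:6]=[CH:9]/C1OCCO1`. As drawn, from left to right, this step is a [2,3]-Meisenheimer rearrangement of an allylic amine oxide. The left side is one molecule, a tertiary amine oxide in which N5 bears the formal positive charge and O2 the formal negative charge. Two methyl groups and the allylic carbon C9 are attached to N5. C9 is drawn as a stereocentre, and it carries one hydrogen, a dioxolane ring attached through the ring carbon between the two ring oxygens, and a vinyl group made up of C6 and the terminal methylene carbon C3. The right side is also one molecule, an uncharged hydroxylamine ether in which O2 stands between N5 and C3. The new C3-O2 bond joins the oxide oxygen to the methylene end of the vinyl group, at the far end of the three-carbon chain from N5. C9-N5 breaks at the carbon bearing the dioxolane ring. C6-C9 rises to a double bond, and C3-C6 drops to a single bond. The new double bond is drawn trans, with C3 and the dioxolane ring on opposite sides. C9 is no stereocentre on the product side, and the formal charges on N5 and O2 are gone. A reaction energy here is the product side's energy less the reactant side's, taken between the reactant and the product, each at its lowest located minimum; the class is one in which one molecule becomes another; everything here is at B3LYP-D3(BJ)/def2-SVP in the gas phase, the geometries and harmonic frequencies too. This step's reaction energy: -14.6 kcal/mol in electronic energy, -15.2 kcal/mol with zero-point energy; the correction is -0.6 kcal/mol. Zero-point energy is what vibrations hold even at absolute zero, and the correction is its change from the reactant side to the product side; as many molecules leave as entered, and what changes is how stiff the vibrations are. Whatever the class, over 17,607 computed steps in which one molecule becomes another, the largest with 26 non-hydrogen atoms, the corrections have 0.0 kcal/mol as their median, and four in five of them lie from -0.9 kcal/mol to +1.9 kcal/mol; for any such step of a class not counted here the rule by the count of molecules lets the electronic reaction energy stand as the estimate; margin 1.9 kcal/mol. -0.6 kcal/mol is the median correction of 91 counted steps of this one class; four in five of them lie from -1.0 kcal/mol to -0.1 kcal/mol; this step's own correction lies inside that range. Knowing the class sharpens the estimate: take 0.6 kcal/mol off the electronic reaction energy of a further step to reach the one with zero-point energy, margin 0.5 kcal/mol, that range's farthest reach from its median, which covers at least four in five of the counted steps; the margins told here describe the correction's spread, not the reaction energy's accuracy; the class's margin, 0.5 kcal/mol, is more than half of its median correction's 0.6 kcal/mol: the class's rule tells the sign of the correction rather than its size. On this step the rule by the count of molecules adds nothing: -14.6 kcal/mol against -15.2 kcal/mol computed, 0.6 kcal/mol apart, inside the count's margin of 1.9 kcal/mol. With the class's median, -14.6 kcal/mol less 0.6 kcal/mol, the estimate for this step, -15.2 kcal/mol, meets the computed value to the tenth; on this step the class's rule is the closer of the two.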